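`[CH2:1]=[N+:9]=[N-:4].CC(C)[C:3](C)=[CH2:2]`

Reading the groups off the drawing: C3 carries a methyl group and an isopropyl group, and its double-bond partner C2 is a bare methylene end with two hydrogens. So the alkene `CC(C)[C:3](C)=[CH2:2]` has two carbon substituents at one end and none at the other. The isopropyl group is attached through its central carbon, which puts its two methyl groups one atom further out from C3. The other molecule is diazomethane, `[CH2:1]=[N+:9]=[N-:4]`. C1 is again a methylene carbon, with two hydrogens and no other group. It is double-bonded to the central nitrogen N9, which has the formal plus charge, and N9 is double-bonded to the terminal nitrogen N4, which has the formal minus charge. Neither nitrogen carries a substituent.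

The whole reaction as drawn: `[CH2:1]=[N+:9]=[N-:4].CC(C)[C:3](C)=[CH2:2]>>CC(C)[C@:3]1(C)[CH2:1][N:9]=[N:4][CH2:2]1`. In this one step C1-C3 forms and N4-C2 forms, C1-N9 drops to a single bond and C3-C2 drops to a single bond. No atom is lost, so the two molecules simply become one. The link between N9 and N4 is drawn double on both sides of the arrow.

The product `CC(C)[C@:3]1(C)[CH2:1][N:9]=[N:4][CH2:2]1` has a five-membered ring of three carbons and two nitrogens. Going round it: C3, C1, N9, N4, C2, and back to C3. The methyl and isopropyl groups both stay on C3, outside the ring, and C3 now has four carbon neighbours. C1 and C2 are ring methylene groups on either side of C3, each still with its two hydrogens. As drawn, N9 and N4 have no formal charges in the product, and neither has a substituent. C3 is the one ring atom with groups other than hydrogen on it.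

This reaction's class has a card, which rests on 55 reactions of our own computing; each is, as drawn, a 1,3-dipolar cycloaddition of a diazo compound to an alkene, and has a path that joins its two ends; all of them are computed here along the path that bonds the substituted carbon of the alkene to the carbon end of the dipole, pair a diazo compound with a 1,1-disubstituted alkene, and vary in the group on the diazo carbon and in the second group on the carbon that bears a methyl group. At ωB97M-V/def2-TZVP//B3LYP-D3(BJ)/def2-SVP in the gas phase, all energies are electronic; a barrier counts from the separated molecules. The card's barriers have a median of 18.8 kcal/mol; eight of ten lie between 13.5 kcal/mol and 24.3 kcal/mol. The card's test on itself: each member is left out in turn and given the median of the others; the mean absolute error is 3.3 kcal/mol, and 47% of the estimates lie within two kcal/mol. Left out in its turn, this reaction is given 18.7 kcal/mol. Computed for this reaction itself, the barrier is 19.4 kcal/mol. This barrier lies inside the span in which eight of ten of the card's barriers lie. The estimate is 0.7 kcal/mol too low; this miss is smaller than the card's mean error, 3.3 kcal/mol. At the saddle point, C1-C3 measures 2.23 Å to 2.31 Å in eight of ten of the card's reactions, 2.27 Å by the card's estimate and 2.24 Å in the calculation; N4-C2 measures 2.04 Å to 2.27 Å in eight of ten of the card's reactions, 2.12 Å by the card's estimate and 2.28 Å in the calculation. By how far its bonds have changed, this is an early transition state.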